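`N#Cc1ccc([C:6](=[O:9])[SiH3:2])cc1`

Question: which bonds change in the step drawn here, and how far is its barrier corrected? As drawn, C6 carries three groups, namely a para-cyanophenyl ring, the silyl group through Si2, and O9 through a double bond: `N#Cc1ccc([C:6](=[O:9])[SiH3:2])cc1>>N#Cc1ccc([C:6][O:9][SiH3:2])cc1`. As drawn, from left to right, this step is a 1,2-shift of silicon from carbon to oxygen in an acylsilane.

The reactant is a single molecule built on a six-membered benzene ring. That ring has two substituents, para to each other: the cyano group and the acyl carbon C6. O9 is a carbonyl oxygen, bonded to C6 and to no other atom. Si2 bears three hydrogens, and its fourth bond goes directly to the carbonyl carbon C6. The reacting atoms are therefore three neighbours: silicon, the carbon that holds it, and the oxygen on that carbon. Si2 and O9 share no bond in the reactant, and each is attached to C6.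

Three bonds change among these atoms. Si2-C6 breaks. Si2-O9 forms. C6-O9 drops to a single bond. The three hydrogens on Si2 appear on both sides of the arrow, and the ring and the cyano group are drawn the same on both sides.

What is new in the product is the oxygen bridge between carbon and silicon. O9 now bears two single bonds, one to C6 and one to Si2. Si2 now bears O9 and its three hydrogens. C6 now bears two groups, the ring and O9, and is drawn as a divalent carbene carbon with no hydrogen on it.

In this class one molecule passes through the saddle point; level, geometries and harmonic frequencies: B3LYP-D3(BJ)/def2-SVP, gas phase; both barriers count from the reactant at its lowest located minimum. Added here is the change in zero-point energy, the energy that a molecule's vibrations keep even at absolute zero. 35.8 kcal/mol in electronic energy, 35.4 kcal/mol with zero-point energy: a correction of -0.4 kcal/mol. In the 81 reactions counted for this class the median correction is -0.7 kcal/mol, four in five from -1.1 kcal/mol to -0.4 kcal/mol. Among these reactions a correction of -0.7 kcal/mol brought the electronic barrier to the one with zero-point energy, within a margin of 0.4 kcal/mol, in at least four cases in five. 35.8 kcal/mol less 0.7 kcal/mol leaves 35.1 kcal/mol; computed: 35.4 kcal/mol; the gap, 0.3 kcal/mol, lies inside the margin.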